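`C[N-:1][N+:7]#[C:4]C(F)(F)F.CC[C:5]#[CH:9]`

Let us start with the bonds. C4-C5 forms and N1-C9 forms; those are the two new links between the partners. On the board we have `C[N-:1][N+:7]#[C:4]C(F)(F)F`, where N1 carries a methyl group and a formal negative charge, N7 carries the formal positive charge, and C4 bears the trifluoromethyl group. Next to it stands the alkyne `CC[C:5]#[CH:9]`, with the ethyl group on C5 and a hydrogen on C9. The product is `CC[c:5]1[c:4](C(F)(F)F)[n:7][n:1](C)[cH:9]1`, a ring of five atoms as drawn: N1, N7, C4, C5 and C9. Within the partners, the triple bond C4-N7 is drawn as a ring bond in the product, and so is the triple bond C5-C9.

What do we want to know? Where on the path does the transition state lie? How far have the two new bonds come there, and does one of them run ahead of the other? How high is the climb? And does the path pass through one stage or through several?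

We need two conventions on the board, and then we walk. For the energies, energies are given in electronic energy at B3LYP-D3(BJ)/def2-SVP in the gas phase, unless something else is named, and a barrier is counted from the complex of the two partners. For the bonds, bond orders are Wiberg bond orders in the IAO basis.

Now we go along the path from the reactant end and stop at the top of the profile, where we look at the two gaps between the partners. The calculation finds that at 21% of the stretch of the path in which the bonds change the electronic energy at B3LYP-D3(BJ)/def2-SVP in the gas phase is 9.9 kcal/mol above the complex of the two partners, with C4-C5 at 2.34 Å (bond order 0.22), N1-C9 at 2.46 Å (0.18). As for the place of the saddle point, the transition state lies at 21% of the stretch of the path in which the bonds change. Judged by how far the bond changes have come, the transition state is early. Which of the two new bonds has come further at that point? In the computed bond orders, C4-C5 and N1-C9 are about equally far along at the transition state.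

The five reacting atoms form a ring at the saddle point, and the same two contacts are what we keep our eyes on as we move toward the product. We stop again near the middle of the stretch and look at the lengths, the bond orders and the energy. There, at 51% of the stretch of the path in which the bonds change the electronic energy at B3LYP-D3(BJ)/def2-SVP in the gas phase is 7.2 kcal/mol below the complex of the two partners, with C4-C5 at 1.91 Å (bond order 0.71), N1-C9 at 2.12 Å (0.59). Where does each bond pass its own midpoint? C4-C5 reaches half of its change at 47% of the stretch of the path in which the bonds change, and N1-C9 reaches half of its change at 54% of that stretch.

What about the shape of the profile between the two ends? Here the path has a single stage.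

That leaves the height of the climb. Along the path we have walked, the top corresponds to a barrier in electronic energy above the complex of the two partners at B3LYP-D3(BJ)/def2-SVP in the gas phase that comes to 9.9 kcal/mol. On the same geometries, the second treatment yields a barrier in electronic energy above the complex of the two partners at ωB97M-V/def2-TZVP//B3LYP-D3(BJ)/def2-SVP in the gas phase that comes to 12.5 kcal/mol.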